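`CCO[C:4]1=[CH:7][CH2:6][S:3](=O)(=O)[C:5]1(C)C`

The starting material is a five-membered ring. Sulfur S3 carries two oxygens and is bonded to the methylene carbon C6 and to C5, which bears two methyl groups. C5 is bonded to C4, the carbon with the ethoxy group. C4 is drawn double to C7, and C7 is bonded to C6. The reaction as drawn is `CCO[C:4]1=[CH:7][CH2:6][S:3](=O)(=O)[C:5]1(C)C>>CCO[C:4]([CH:7]=[CH2:6])=[C:5](C)C.O=[S:3]=O`. C6-S3 breaks, and C5-S3 breaks. C7-C4 drops to a single bond. C6-C7 rises to a double bond. C4-C5 rises to a double bond. The step drawn here, read from left to right, is a cheletropic loss of sulfur dioxide from a 3-sulfolene to a diene.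

How high is the saddle point of this step? Which of several correct numbers is meant by its barrier, and how far apart do those numbers lie when the kind of energy, the level of theory or the medium is changed? Where does the path end, measured from its start?

Every figure needs a convention, and the one used here is simple: unless something else is named, an energy here is an electronic energy at ωB97M-V/def2-TZVP on geometries from B3LYP-D3(BJ)/def2-SVP in the gas phase and a barrier is counted from the reactant at its lowest located minimum. Starting from the bare electronic energy, the step faces a 37.3 kcal/mol barrier above the reactant at its lowest located minimum, in electronic energy at ωB97M-V/def2-TZVP//B3LYP-D3(BJ)/def2-SVP in the gas phase. A first correction to that figure gives a 35.7 kcal/mol barrier above the reactant at its lowest located minimum, in electronic energy with zero-point energy at ωB97M-V/def2-TZVP//B3LYP-D3(BJ)/def2-SVP in the gas phase. A second gives a 35.8 kcal/mol barrier above the reactant at its lowest located minimum, in enthalpy at ωB97M-V/def2-TZVP//B3LYP-D3(BJ)/def2-SVP in the gas phase. A third gives a 35.7 kcal/mol barrier above the reactant at its lowest located minimum, in free energy (harmonic, 1 atm) at ωB97M-V/def2-TZVP//B3LYP-D3(BJ)/def2-SVP in the gas phase.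

The treatment of low modes after Grimme places each vibration's entropy between that of a harmonic oscillator and that of a free rotor, closer to the rotor the softer the vibration, and keeps zero-point energy and enthalpy harmonic. Applied to this saddle point, that treatment yields a 35.5 kcal/mol barrier above the reactant at its lowest located minimum, in free energy (low modes after Grimme, 1 atm) at ωB97M-V/def2-TZVP//B3LYP-D3(BJ)/def2-SVP in the gas phase. The standard state is the remaining choice. The harmonic treatment then stands at a 35.7 kcal/mol barrier above the reactant at its lowest located minimum, in free energy (harmonic, 1 M) at ωB97M-V/def2-TZVP//B3LYP-D3(BJ)/def2-SVP in the gas phase. The treatment of low modes stands at a 35.5 kcal/mol barrier above the reactant at its lowest located minimum, in free energy (low modes after Grimme, 1 M) at ωB97M-V/def2-TZVP//B3LYP-D3(BJ)/def2-SVP in the gas phase.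

The geometries can also stay as they are while the level of theory is exchanged. With the saddle point and the minima on both sides kept as optimised at B3LYP-D3(BJ)/def2-SVP, the barrier in electronic energy above the reactant at its lowest located minimum in the gas phase comes to 21.7 kcal/mol at B3LYP-D3(BJ)/def2-SVP, 33.0 kcal/mol at M06-2X/6-31G(d), 35.2 kcal/mol at M06-2X/def2-TZVP, 34.9 kcal/mol at PBE0-D3(BJ)/def2-TZVP and 37.3 kcal/mol at ωB97M-V/def2-TZVP. Read as shifts against the level of the geometries, going from B3LYP-D3(BJ)/def2-SVP to M06-2X/6-31G(d)//B3LYP-D3(BJ)/def2-SVP, in electronic energy in the gas phase, raises the barrier, counted from the reactant at its lowest located minimum, by 11.3 kcal/mol. In the same way, going from B3LYP-D3(BJ)/def2-SVP to M06-2X/def2-TZVP//B3LYP-D3(BJ)/def2-SVP, in electronic energy in the gas phase, raises the barrier, counted from the reactant at its lowest located minimum, by 13.5 kcal/mol. Likewise, going from B3LYP-D3(BJ)/def2-SVP to PBE0-D3(BJ)/def2-TZVP//B3LYP-D3(BJ)/def2-SVP, in electronic energy in the gas phase, raises the barrier, counted from the reactant at its lowest located minimum, by 13.2 kcal/mol.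

Solvent comes last. At B3LYP-D3(BJ)/def2-SVP, in electronic energy, a conductor-like polarizable continuum model of acetonitrile in place of the gas phase moves the barrier, counted from the reactant at its lowest located minimum, by 0.3 kcal/mol: the two values count as about the same; at B3LYP-D3(BJ)/def2-SVP, in electronic energy, the SMD (solvation model based on density) continuum model of acetonitrile in place of the gas phase moves the barrier, counted from the reactant at its lowest located minimum, by 0.5 kcal/mol: the two values count as about the same. Next, at B3LYP-D3(BJ)/def2-SVP, in electronic energy, a conductor-like polarizable continuum model of toluene in place of the gas phase moves the barrier, counted from the reactant at its lowest located minimum, by 0.3 kcal/mol: the two values count as about the same; at B3LYP-D3(BJ)/def2-SVP, in electronic energy, the SMD (solvation model based on density) continuum model of toluene in place of the gas phase moves the barrier, counted from the reactant at its lowest located minimum, by 0.6 kcal/mol: the two values count as about the same.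

The path ends at a reaction energy of 17.4 kcal/mol between the minima at the two ends of the path, in electronic energy at ωB97M-V/def2-TZVP//B3LYP-D3(BJ)/def2-SVP in the gas phase. The same path shows a reaction energy of 2.1 kcal/mol between the minima at the two ends of the path, in electronic energy at B3LYP-D3(BJ)/def2-SVP in the gas phase.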